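`C[c:11]1[n:8][n:2][cH:10][n:3][n:6]1.C[C:9]#[C:4]C=O`

Which bonds have to be made and which broken? Look for C11-C9 and C10-C4 in the reaction as drawn: `C[c:11]1[n:8][n:2][cH:10][n:3][n:6]1.C[C:9]#[C:4]C=O>>C[C@@:11]12[N:8]=[N:2][C@@H:10]([N:3]=[N:6]1)[C:4](C=O)=[C:9]2C`. As drawn, from left to right, this step is a Diels-Alder reaction of an azine with an alkyne.

Both of those bonds are new on the product side: C11-C9 forms, and C10-C4 forms. What is gone? No pair of bonded atoms comes apart altogether; the change there lies in bond order. Now take the molecules. The one on the left is a six-membered ring of four nitrogens and two carbons. Going round it, you meet C11, N8, N2, C10, N3 and N6. C11 carries a methyl group, and C10 carries a hydrogen. Its partner is a chain of four carbons: C9 carries a methyl group, C4 carries an aldehyde group, and a triple bond joins C9 to C4. And the product? It is a bicycle with C11 and C10 as bridgeheads, linked by three bridges of two atoms each: N8-N2, N6-N3 and C9-C4. C9-C4 drops to a double bond. C11-N8, C11-N6, N2-C10 and N3-C10 each drop to a single bond. N8-N2 rises to a double bond, and N6-N3 rises to a double bond.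

Electronic energies in the gas phase are used throughout; both levels are run on one set of geometries, from B3LYP-D3(BJ)/def2-SVP; reaction energies are differences between the separate, relaxed molecules of the two sides. The reaction energy of this step is -43.1 kcal/mol at B3LYP-D3(BJ)/def2-SVP, -37.6 kcal/mol at B3LYP-D3(BJ)/def2-TZVP, a shift of +5.5 kcal/mol. Among the 182 steps counted for this class, the median shift is +5.2 kcal/mol and eight of ten fall between +4.1 kcal/mol and +6.1 kcal/mol; this step, one of those counted, lies inside that span. For a further step in this class, add 5.2 kcal/mol to the value at B3LYP-D3(BJ)/def2-SVP, and the result estimates that step's reaction energy at B3LYP-D3(BJ)/def2-TZVP, give or take 1.1 kcal/mol, as far as that span reaches from the median; such a margin covers the move from one level to the other and says nothing of the error left at the second. This step by the rule: -43.1 kcal/mol plus 5.2 kcal/mol comes to -37.9 kcal/mol; the value computed at B3LYP-D3(BJ)/def2-TZVP is -37.6 kcal/mol; the two values lie 0.3 kcal/mol apart, inside the margin; if the 5.2 kcal/mol is left out, the gap comes to 5.5 kcal/mol.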